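Notes on this one, starting with what hangs on the reacting atoms in `C[C:2](C)([C:3]#[CH:5])[O:8][S@:6](=O)c1ccc(C(F)(F)F)cc1>>C[C:2](C)=[C:3]=[CH:5][S:6](=O)(c1ccc(C(F)(F)F)cc1)=[O:8]`: on the left, C2 carries two methyl groups and is bonded to C3 and to O8, while C3 is triple-bonded to C5, the alkyne end, which has one hydrogen. O8 links C2 to S6, and S6 carries a second oxygen, doubly bonded, plus a benzene ring with a trifluoromethyl group para to the sulfur. S6 has a stereo mark on the left and none on the right.

The step drawn here, read from left to right, is a [2,3] rearrangement of a propargyl sulfinate to an allenyl sulfone.

The right-hand molecule is an allene: C2, C3 and C5 form a chain with two adjacent double bonds. C2 has its two methyl groups at one end of that chain, and C5 at the other end has its hydrogen and the sulfur. S6 is now bonded to four atoms: C5, the ring carbon and two doubly bonded oxygens, one of them O8. The new bond is C5-S6, and the bond that is gone is C2-O8. C2-C3 rises to a double bond, and O8-S6 rises to a double bond as well. C3-C5 is a triple bond on the left and a double bond on the right. At the transition state, C2, C3, C5, S6 and O8 form a ring of five atoms.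

The geometries come from B3LYP-D3(BJ)/def2-SVP and stay the same at both levels; a reaction energy is the difference between the reactant and the product, each at its lowest located minimum; the comparison is of electronic energies in the gas phase.

At B3LYP-D3(BJ)/def2-SVP this step's reaction energy is -2.5 kcal/mol; at B3LYP-D3(BJ)/def2-TZVP it is -17.0 kcal/mol, a shift of -14.5 kcal/mol.

Over 85 counted steps of this class, the shift has its median at -14.3 kcal/mol; -15.3 kcal/mol to -13.0 kcal/mol holds eight of ten; this step, one of those counted, lies inside that span.

For a further step in this class, take 14.3 kcal/mol off the value at B3LYP-D3(BJ)/def2-SVP, and the result estimates that step's reaction energy at B3LYP-D3(BJ)/def2-TZVP, give or take 1.3 kcal/mol, as far as that span reaches from the median; the margin is on the shift between the two levels alone, not on how accurate either level is.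

On this step: -2.5 kcal/mol less 14.3 kcal/mol gives -16.8 kcal/mol, against -17.0 kcal/mol at B3LYP-D3(BJ)/def2-TZVP; the difference, 0.2 kcal/mol, is inside the margin; the rule aside, 14.5 kcal/mol separates the value at B3LYP-D3(BJ)/def2-SVP from the value at B3LYP-D3(BJ)/def2-TZVP.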